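What does this step do to the fluorinated four-membered ring, and how high is its barrier?

Let's begin with the groups on the atoms, and read them off the drawing: `O=[N+]([O-])c1ccc([C:1]2=[CH:6][C:8](=O)[C@@H:7]2F)cc1>>O=[N+]([O-])c1ccc(/[C:1]([CH:6]=[C:8]=O)=[CH:7]/F)cc1`. In the reactant, C7 is the saturated carbon of the ring. It bears a fluorine and a hydrogen, and as drawn it is a stereocentre. Its two ring neighbours are C1 and the carbonyl carbon C8. C1 carries a phenyl ring with a nitro group para to the point of attachment, and it is joined by a double bond to C6, which bears a hydrogen. C8 carries the carbonyl oxygen and closes the four-membered ring by its bonds to C6 and C7.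

As drawn, from left to right, this step is an electrocyclic ring opening of a cyclobutenone to a vinylketene.

Now take the bonds one at a time. C8-C7 breaks, and that opens the ring. C1-C6 drops to a single bond. C1-C7 rises to a double bond. C8-C6 rises to a double bond as well.

The product is an open chain with two new double bonds. C8 now bears only C6 and the oxygen, at the centre of a ketene unit, and C7 now bears its fluorine and hydrogen at the end of an alkene on C1.

Both barriers are electronic energies in the gas phase, counted from the reactant at its lowest located minimum, on geometries from B3LYP-D3(BJ)/def2-SVP. This step's barrier reads 33.8 kcal/mol at B3LYP-D3(BJ)/def2-SVP and 36.8 kcal/mol at ωB97M-V/def2-TZVP, a move by +3.0 kcal/mol. Among the 614 steps of its class computed alike the median move is +3.4 kcal/mol; between +2.4 kcal/mol and +4.4 kcal/mol lie eight of ten: this step lies inside that span. For a next step computed alike expect the barrier at ωB97M-V/def2-TZVP within 1.0 kcal/mol of its barrier at B3LYP-D3(BJ)/def2-SVP plus the class's median: eight of ten or more of the counted steps lay inside. This step's own barriers, 33.8 kcal/mol at B3LYP-D3(BJ)/def2-SVP and 36.8 kcal/mol at ωB97M-V/def2-TZVP, differ by 3.0 kcal/mol; the class's median added gives a sum of 37.2 kcal/mol, 0.4 kcal/mol away: within the allowance. This step does not belong to the 614 steps counted.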